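In `CCO[C@H:5]1[CH2:3][CH:4]=[N:2]1>>CCO/[CH:5]=[N:2]/[CH:4]=[CH2:3]`, exactly one bond has to break, C3-C5, and no bond has to form between atoms that were apart. The reactant is a four-membered ring of N2, C3, C4 and C5. C4 and N2 share the ring's one double bond, C3 is a methylene group lying between C4 and C5, and C5 is a stereocentre that bears a hydrogen and an ethoxy group besides its two ring neighbours. With C3-C5 broken, the ring is open, and what remains is a chain of four heavy atoms running C3, C4, N2, C5. The two ends of that chain cannot stay as they are: C3 has lost one neighbour, C5 has lost one neighbour, and each needs a double bond to make up its valence. The electrons for this come from C3-C5 and from the double bond of the ring, four in all. The drawn product shows where they go: C3-C4 rises to a double bond, N2-C5 rises to a double bond, and C4-N2 drops to a single bond. The chain therefore carries two double bonds joined through a single bond, with the nitrogen N2 inside it. C3 becomes a terminal methylene end, still with its two hydrogens, and C4 keeps its one hydrogen. C5 keeps its hydrogen and its oxygen, now has three neighbours, and is a stereocentre no longer. As drawn, the ethoxy group and C4 stand on opposite sides of the double bond between N2 and C5. No hydrogen changes its atom, so reactant and product are isomers, and the ethyl group stays as it is. How high is the pass from the ring to the chain?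

No structure was relaxed in a solvent: each number there rests on single points at the gas-phase geometries and is set against the gas phase; energies are electronic, at B3LYP-D3(BJ)/def2-SVP, the barrier counted from the minimum at the reactant end of the path; 0.5 kcal/mol or less counts as about the same. For this ring opening the calculation finds a barrier of 19.4 kcal/mol in the gas phase. In the conductor-like model acetonitrile raises the barrier by 1.1 kcal/mol and toluene raises it by 0.5 kcal/mol: the second counts as about the same as in the gas phase. In SMD acetonitrile raises the barrier by 1.7 kcal/mol and toluene raises it by 1.0 kcal/mol. The two continuum models part most for acetonitrile: SMD gives a barrier 0.6 kcal/mol higher than the conductor-like model. The charges are IAO charges. The labelled atoms are, as drawn, the ring atoms N2, C3, C4 and C5; at them C3-C5 breaks, C3-C4 and N2-C5 rise to double bonds, and C4-N2 drops to a single bond. The labelled atoms bear 0.13 e more charge, whatever its sign, at the transition state than at the reactant end of the path. Of every 100 steps computed alike whose labelled atoms bear over 0.10 e more charge, signs aside, at the transition state, acetonitrile in the conductor-like model lowers the barrier in 64, leaves it about the same in 21 and raises it in 15: this step is one of the 15 with the higher barrier; in SMD acetonitrile raises this step's barrier.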